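I begin with what the forecaster had. It saw the structures and the bonds that change. It saw no number from the calculation. I write the step down: `c1(ccccc1-n1cccc1)[CH:2]=[O:6].C/[CH:11]=[CH:7]/[N:8]1[C@@H](CCC1)[C:5]([OH:4])=O>>[O-:4][C:5](=O)[C@@H]1CCC/[N+:8]1=[CH:7]\[C@H:11]([C@@H:2](c1c(cccc1)-n1cccc1)[OH:6])C`

As drawn, the step is an addition of a proline enamine to an aldehyde.

I read the drawing. C2 is the aldehyde carbon and O6 is its oxygen. The aldehyde sits on a benzene ring, and a pyrrolyl group stands ortho to it. C11 carries the methyl group and is double-bonded to C7. C7 is bonded to the ring nitrogen N8. The acid group on the pyrrolidine ring is C5 with O4 and H4. Two bonds form, C2-C11 and O6-H4. One bond breaks, H4-O4. In the product, C7-C11 turns into a single bond, N8-C7 turns into a double bond, and O6-C2 becomes a single bond. N8 bears a formal positive charge there, and O4 bears a formal negative one.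

Now the forecaster's reasoning. The forecaster reasoned that C11 would attack C2 while the acid delivered H4 to O6. It argued that in the gas phase the acid would have to serve as an internal acid. The forecaster thought the barrier would mainly reflect two costs: pyramidalising C2 and C11, and building up charge on the nitrogen. It expected the donating nitrogen to help considerably. The forecaster judged the aryl aldehyde somewhat less electrophilic than an aliphatic one, because conjugation with the ring would be lost on attack. It expected the twisted pyrrolyl ring to weaken that conjugation. The forecaster concluded with one figure for the barrier.

On the proton, the forecaster expected transfer to come after carbon-carbon bond formation, as the basicity of O6 rose. It thought a carboxylic acid strong enough for H4 to be well shared at the saddle point. The forecaster reasoned that a carboxylate in the gas phase would be a poor partner, and it concluded that H4 should lie closer to O4. It expected H4-O4 to be stretched beyond a normal acid hydroxyl bond, and it gave a figure for O6-H4 as well.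

I turn to the calculation.

OrbMol v2 (a neural network potential) yielded coordinates and energies.

The scale is gas-phase electronic energy, from the complex of both partners.

How high is the climb? This step has a 15.9 kcal/mol barrier. The start is one located arrangement of the partners, in one conformer, which need not be the lowest.

The blind guess of 12.0 kcal/mol for the barrier lay 3.9 kcal/mol too low.

Next comes a 2.7 kcal/mol reaction energy, from the first minimum to the last.

I go to the geometry and take the new carbon-carbon bond. The product has a C2-C11 separation of 1.57 Å at the product end of the path. The saddle point has C2-C11 at 1.90 Å at the transition state.

The Wiberg bond orders come from GFN2-xTB.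

The saddle point shows a C2-C11 bond order of 0.49 at the saddle point. Around the enamine atoms I read a C7-C11 bond order of 1.30 and an N8-C7 bond order of 1.47. The aldehyde group has an O6-C2 bond order of 1.33. The acid group has an O4-C5 bond order of 1.28. The proton shows an H4-O4 bond order of 0.55 and an O6-H4 bond order of 0.28.

Now the two lengths around the proton. The reactant has H4-O4 measuring 0.98 Å at the start of the path. The saddle point has H4-O4 of length 1.10 Å at the saddle.

The forecast of 1.12 Å for H4-O4 was 0.02 Å too long.

I move to the receiving oxygen. The product has O6-H4 measuring 0.98 Å at the end of the path. The saddle point has an O6-H4 length of 1.33 Å in the transition structure.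

The forecast of 1.36 Å for O6-H4 ended up 0.03 Å too long. The potential was trained to match ωB97M-V with def2-TZVPD. To match DFT on like steps, the energy of the saddle point was lowered by three tenths of a kcal/mol. Zero-point energy is missing from the electronic energies, and a hydrogen moves in this step.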